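Bonds to make and break, reading `F[B-:1](F)([CH2:2][CH:7]=[CH2:4])[N+:5](Cc1cccc(Cl)c1)=[CH2:9]>>F[B:1](F)[N:5](Cc1cccc(Cl)c1)[CH2:9][CH2:4][CH:7]=[CH2:2]` from left to right: C4-C9 forms and C2-B1 breaks. As drawn, from left to right, this step is a transfer of the allyl group from boron to the imine carbon within the adduct of an allylborane with an imine, over a ring of six, giving an aminoborane.

Notes on the starting adduct, `[CH2:4]=[CH:7][CH2:2][B-:1](F)(F)[N+:5](=[CH2:9])Cc1cccc(Cl)c1`. Boron, B1, carries a formal negative charge and four substituents: two fluorines, the allyl carbon C2, and N5. Nitrogen, N5, carries the formal positive charge and three partners: B1, the methylene carbon of a meta-chlorobenzyl group, and C9, to which it is double-bonded. C9 is a methylene end with two hydrogens and N5 as its one heavy neighbour. The allyl group runs C2, C7, C4. C2 is the methylene attached to boron, C7 is the inner carbon with one hydrogen, and C4 is the terminal methylene, double-bonded to C7.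

Note the connectivity carefully: the new carbon-carbon bond starts from C4, the allyl terminus that has no bond to boron, and C2 ends up as the free terminus. In the same step, C7-C2 rises to a double bond, C4-C7 drops to a single bond and N5-C9 drops to a single bond.

New in the product, `[CH2:2]=[CH:7][CH2:4][CH2:9][N:5](Cc1cccc(Cl)c1)[B:1](F)F`: C9 now bears C4 as well as N5, with a terminal alkene at the end of that chain. B1 now has three substituents, two fluorines and N5, and the formal charges on boron and nitrogen are gone.

In this class one molecule passes through the saddle point; level, geometries and harmonic frequencies: B3LYP-D3(BJ)/def2-SVP; an ideal gas, 298.15 K, 1 atm; barriers count from the reactant at its lowest located minimum. The transition state computed for this step is a boat. Three terms lead from the electronic barrier to the free energy of activation: zero-point energy, thermal enthalpy, and minus the temperature times the entropy, each as a change. On this step a correction of +2.6 kcal/mol links the electronic barrier, 11.1 kcal/mol, to the barrier in free energy, 13.7 kcal/mol. A median correction of +1.6 kcal/mol comes from 192 counted steps of the class; the range +1.0 kcal/mol to +2.4 kcal/mol covers four of five; the step told here lies over that range. Expect a further step's barrier in free energy to be its electronic barrier plus 1.6 kcal/mol, with a margin of 0.8 kcal/mol, as in at least four of five counted steps of the class. Applied here the rule yields 12.7 kcal/mol, the calculation 13.7 kcal/mol; that leaves 1.0 kcal/mol, which is outside the margin.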